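Two bonds form in the step `CC(=O)[N-:2][N+:8](C)=[CH2:6].C=CC[CH:7]=[CH2:1]>>C=CC[C@H:7]1[N:2](C(C)=O)[N:8](C)[CH2:6][CH2:1]1`: C6-C1 forms between two carbons, and N2-C7 forms between a nitrogen and a carbon. No atom leaves. Two double bonds become single: C6-N8 drops to a single bond, and C1-C7 drops to a single bond. The left side of the drawing tells where these atoms sit. One partner is a chain of three atoms, N2, N8 and C6. N2 bears an acetyl group and the negative formal charge; N8 bears a methyl group and the positive formal charge and is double-bonded to C6, a methylene end. The other partner is a diene with two separate double bonds. C1 is the methylene end of one of them, and C7 is the inner carbon of that same double bond and carries an allyl group. The two ends of the chain, N2 and C6, take the new bonds, and C7 and C1 are the carbons at which they arrive. N2 attaches to the carbon with the allyl group, and C6 attaches to the methylene carbon C1. Five atoms now stand in a closed loop, C7, N2, N8, C6, C1 and back to C7, so the product is a five-membered ring with two adjacent nitrogens, a pyrazolidine. N2 keeps its acetyl group and N8 its methyl group, and both nitrogens are neutral as drawn. The bond between them is single on both sides of the arrow. C7 carries four different groups in the product: hydrogen, the allyl group, N2 and C1. The double bond of the allyl group appears unchanged on the right. Both new bonds belong to this one step, and its saddle point has the exo shape. How high does that saddle point stand?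

No structure was relaxed in a solvent: each number there rests on single points at the gas-phase geometries and is set against the gas phase; energies are electronic, at B3LYP-D3(BJ)/def2-SVP, the barrier counted from the complex of the two partners; 0.5 kcal/mol or less counts as about the same. For the step as drawn, the calculation finds a barrier of 7.3 kcal/mol in the gas phase. Acetonitrile raises the barrier by 0.6 kcal/mol in the conductor-like model and raises it by 0.4 kcal/mol in SMD: the second counts as about the same as in the gas phase. Toluene raises the barrier by 0.3 kcal/mol in the conductor-like model and raises it by 0.1 kcal/mol in SMD: both count as about the same as in the gas phase. In the conductor-like model the barrier comes out about the same in acetonitrile and in toluene: 0.3 kcal/mol apart. By charge is meant the IAO charge. The labelled atoms are N2 and N8 of the chain, its methylene end C6, and the alkene carbons C1 and C7, and at them C6-C1 forms, N2-C7 forms, C6-N8 drops to a single bond and C1-C7 drops to a single bond. At the transition state the labelled atoms bear 0.20 e less charge, signs aside, than at the reactant end of the path. Take 100 steps computed alike whose labelled atoms bear over 0.10 e less charge, signs aside, at the transition state: acetonitrile in the conductor-like model lowers the barrier in 31 of them, leaves it about the same in 36 and raises it in 33; this step is among the 33 with the higher barrier; in SMD acetonitrile leaves this step's barrier about the same.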